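The bonds that have to be made and undone all lie between the labelled atoms of this reaction: `C1CC1/[CH:1]=[S+:6]/[O-:3].CC(=O)[C:2]#[CH:8]>>CC(=O)[C:2]1=[CH:8][O:3][S:6][C@@H:1]1C1CC1`. As drawn, from left to right, this step is a 1,3-dipolar cycloaddition of a sulfine (a thiocarbonyl oxide) to an alkyne. Two bonds form, C1-C2 between two carbons and O3-C8 between oxygen and carbon, and no bond in the drawing comes apart completely. The molecule on the left is the sulfine. Its C1 carries one hydrogen and a cyclopropyl group and is double-bonded to S6. S6 carries a formal positive charge, and its other neighbour, O3, carries a formal negative charge. The reacting part of this molecule is therefore a chain of three atoms, C1, S6 and O3, with C1 and O3 as its two ends. The three carbons of the cyclopropyl group carry no labels, and none of their bonds changes. The molecule on the right is a terminal alkyne, with C2 and C8 joined by the triple bond. C2 bears an acetyl group, a ketone carbonyl with a methyl group on it, and C8 bears one hydrogen. The two ends of the alkyne are therefore different, and the drawing pairs them in one definite way: C1 goes to the acetyl-bearing C2 and O3 goes to the hydrogen-bearing C8. C1-S6 drops to a single bond, and C2-C8 goes from a triple to a double bond. O3-S6 is drawn as a single bond on both sides of the arrow. The product is a neutral five-membered ring of three carbons, one sulfur and one oxygen, with the acetyl group on its carbon-carbon double bond. C1 is now a stereocentre, drawn with one configuration. Counted from the separated molecules: electronic energies, gas phase, geometries from B3LYP-D3(BJ)/def2-SVP throughout. From B3LYP-D3(BJ)/def2-SVP to ωB97M-V/def2-TZVP this step's barrier goes from 5.0 kcal/mol to 16.2 kcal/mol: by +11.2 kcal/mol. In its class, 511 steps computed alike, the same change comes to +10.6 kcal/mol in the median and to between +9.5 kcal/mol and +11.7 kcal/mol in eight of ten: this step lies inside that span. For a next step of this class computed alike: add the class's median to the barrier at B3LYP-D3(BJ)/def2-SVP and allow for 1.1 kcal/mol: so near the sum came to the barrier at ωB97M-V/def2-TZVP in eight of ten or more of these steps. On this step itself 5.0 kcal/mol with the median added gives 15.6 kcal/mol, 0.6 kcal/mol from the 16.2 kcal/mol at ωB97M-V/def2-TZVP: within that allowance.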